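I look at the structures the way the forecaster did. The forecaster pictured a cyclic shuffle of bonds with nothing ionic in it. I start from `O=[CH:8][CH2:4][C@@H:5]1N[C@@H:6]1[CH3:2]`. A three-membered ring holds the nitrogen, C5 and C6. C6 carries the methyl carbon C2, and H2 is one of its hydrogens. C5 carries the methylene C4, and C4 carries the aldehyde carbon C8. The products are `N([CH:5]=[CH2:4])[CH:6]=[CH2:2]` and `O=[CH2:8]`.

I commit to the bookkeeping. C2-H2 breaks. C8-H2 forms. C6-C5 breaks, which opens the small ring. C4-C8 breaks, which sets the one-carbon fragment free. C2-C6 rises to a double bond. C5-C4 rises to a double bond. The reacting atoms are H2, C2, C6, C5, C4 and C8.

Now the forecaster's energy argument. The forecaster reasoned that the hydrogen would land on a carbonyl carbon with no lone pair there to help. It reasoned that the carbonyl carbon would have to change its hybridisation on the way, and it thought that this would be costly. Against that cost, the forecaster argued that opening the small ring should give energy back. It thought that the nitrogen lone pair would begin to conjugate with the growing double bonds. The forecaster concluded that the barrier should lie near the upper end of what heat can reach.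

Next, its geometry. The forecaster expected the hydrogen to be roughly midway in its transfer, with C2-H2 stretched accordingly. It expected the cleavage of C4-C8 to have gone a good distance. The forecaster judged the reaction to be close to thermoneutral, so it expected a central transition state.

I turn to the calculation, lengths to begin with. At the start the optimised structure has C2-H2 measuring 1.10 Å at the reactant end of the path. The saddle point has C2-H2 measuring 1.43 Å at the transition state. On this length, the forecast of 1.35 Å for C2-H2 came out 0.08 Å too short, which counts as a hit. The partner bond of the hydrogen is C8-H2 measuring 1.29 Å.

I move on to the carbon skeleton. The starting geometry shows C4-C8 measuring 1.51 Å at the reactant end of the path. The saddle point shows C4-C8 measuring 2.00 Å at the transition state. The forecast of 2.05 Å for C4-C8 came out 0.05 Å too long, which counts as a hit. For the ring bond I note that C6-C5 at the transition state, 1.95 Å, is shorter than C4-C8, 2.00 Å.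

How far has each bond come? A convention is needed here: the charges are IAO charges and the bond orders are of Wiberg's kind, in the IAO basis, at B3LYP-D3(BJ)/def2-SVP. With that fixed, C2-H2 has made 60% of its change in bond order at the transition state, and C4-C8 has made 56% of its change in bond order. Over the whole set, on average the four forming and breaking bonds stand at 58% of their change in bond order. The computed measure of evenness is a synchronicity of 0.99 at the transition state. Also, the path has a single stage. Regarding the place of the saddle point on the path, the blind forecast that the transition state would be central holds: the saddle point is central.

Only the energy is left. For the convention, the level is ωB97M-V/def2-TZVP//B3LYP-D3(BJ)/def2-SVP in the gas phase and the energies are given in electronic energy, unless something else is named; a barrier is counted from the minimum at the reactant end of the path. Between the two ends I find a reaction energy in electronic energy between the minima at the two ends of the path at ωB97M-V/def2-TZVP//B3LYP-D3(BJ)/def2-SVP in the gas phase that comes to 20.4 kcal/mol. At this level and between these minima, the reaction is more uphill than the forecaster's guess of close to thermoneutral. The climb comes out as an 81.1 kcal/mol barrier in electronic energy above the minimum at the reactant end of the path at ωB97M-V/def2-TZVP//B3LYP-D3(BJ)/def2-SVP in the gas phase. For the height, the blind forecast of 49.0 kcal/mol for the barrier in electronic energy above the minimum at the reactant end of the path at ωB97M-V/def2-TZVP//B3LYP-D3(BJ)/def2-SVP in the gas phase came out 32.1 kcal/mol too low.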